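What the forecaster had in hand was what any chemist has before trying a reaction: two drawings and a list of the bonds that change. It had no energy, no length and no charge from the calculation. Partner A is `C=[C:7]=[N:9][CH2:3]N`, which bears C3, H3, C7 and N9, and partner B is `[O:1]=[CH:2]O`, which bears O1 and C2. In partner A a methylene end is doubly bonded to C7, C7 is doubly bonded to N9, and N9 carries C3, a carbon with an amino group and the hydrogen H3. In partner B, C2 is doubly bonded to O1 and also carries a hydroxyl group. Six atoms take part, C2, C7, N9, C3, H3 and O1, and they make up a ring at the transition state. C2-C7 forms and O1-H3 forms, while C3-H3 breaks. C7-N9 drops to a single bond, C3-N9 rises to a double bond and C2-O1 drops to a single bond. The product carries two hydroxyl groups on C2.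

The forecaster reasoned that this would be a single ene-type motion around that ring. The forecaster argued that the central carbon of the cumulene would take a new bond readily. It reasoned that the amino group on C3 should weaken C3-H3 and that it should also steady the new imine between N9 and C3. The acid hydroxyl on C2 should make the carbonyl somewhat less eager than an aldehyde, but O1 should be a good acceptor for the hydrogen. The forecaster concluded that the driving force should be decent and that the ring should bring no severe geometric penalty. It expected a barrier somewhat below that of a typical carbonyl ene reaction of simple hydrocarbons. The forecaster assumed that the carbon-carbon bond would still be long at the transition state and that the hydrogen would be roughly midway in its transfer. It guessed one length for C2-C7 and one for C3-H3. It expected the transition state to be neither early nor late but central.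

Energy comes first. Barriers are counted from the separated molecules; unless something else is named they are given in electronic energy, in the gas phase, at B3LYP-D3(BJ)/def2-SVP. The calculation arrives at a barrier of 38.6 kcal/mol in electronic energy above the separated molecules at B3LYP-D3(BJ)/def2-SVP in the gas phase. The blind forecast of 24.0 kcal/mol for the barrier in electronic energy above the separated molecules at B3LYP-D3(BJ)/def2-SVP in the gas phase lies 14.6 kcal/mol under the calculated value. Take the two molecules apart at the transition state and price each one by itself. The 42.3 kcal/mol of electronic energy to distort partner A, the 18.0 kcal/mol of electronic energy to distort partner B and the electronic interaction energy of -21.7 kcal/mol between them add up to the barrier of 38.6 kcal/mol in electronic energy above the separated molecules at B3LYP-D3(BJ)/def2-SVP in the gas phase.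

Next comes the geometry, starting with the new carbon-carbon link. The finished link has a C2-C7 distance of 1.53 Å at the product end of the path, and the optimised structure has a C2-C7 distance of 2.10 Å at the transition state. The forecast of 2.15 Å for C2-C7 is 0.05 Å longer than the calculated value and counts as a hit.

Now the hydrogen. It starts out on C3 with a C3-H3 distance of 1.11 Å at the reactant end of the path, and the saddle point has a C3-H3 distance of 1.33 Å at the transition state. The forecast of 1.35 Å for C3-H3 is 0.02 Å longer than the calculated value and counts as a hit. At the receiving oxygen the computed structure has an O1-H3 distance of 1.28 Å, and the path closes with an O1-H3 distance of 0.97 Å at the product end of the path. The motion across the top can be inspected too, and the transition state has a single imaginary frequency of 1421i cm-1. Of the stretching of the three forming and breaking bonds in the imaginary mode, O1-H3 makes up 53%; of the stretching of the three forming and breaking bonds in the imaginary mode, C3-H3 makes up 45%; of the stretching of the three forming and breaking bonds in the imaginary mode, C2-C7 makes up 2%.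

Lengths tell part of the story, and bond orders and charges tell the rest. The bond orders are of Wiberg's kind, in the IAO basis and the charges are IAO charges. Between the two molecules, partner A has given up 0.11 e of charge at the transition state, and partner B has taken up 0.11 e of charge at the transition state. On the carbon of the cumulene the calculation has a charge of 0.23 e on C7 at the reactant end of the path, then a charge of 0.07 e on C7 at the transition state. The carbonyl carbon has a charge of 0.41 e on C2 at the reactant end of the path, then a charge of 0.31 e on C2 at the transition state. The travelling hydrogen has a charge of 0.13 e on H3 at the reactant end of the path, then a charge of 0.24 e on H3 at the transition state.

For the three bonds that change their order, the transition state has a C7-N9 bond order of 1.64, a C3-N9 bond order of 1.25 and a C2-O1 bond order of 1.42. The bond order of C2-C7 at the transition state, 0.37, and that of O1-H3, 0.39, are about the same, and the breaking bond shows a C3-H3 bond order of 0.45 at the transition state. The path has a single stage, with a synchronicity of 0.92 at the transition state. How far along is the whole change? C2-C7 stands at 39% of its change in bond order at the transition state, O1-H3 stands at 47% of its change in bond order, and C3-H3 stands at 52% of its change in bond order. On average the three forming and breaking bonds stand at 46% of their change in bond order. The blind forecast that the transition state would be central holds: this is a central transition state. With the geometries unchanged, a better level, ωB97M-V/def2-TZVP, gives this step a barrier of 48.6 kcal/mol.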